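Stand with me at the reactant end of the path, where you have the two partners exactly as drawn: `[BH3-:4][NH3+:7].Clc1ccccc1[C:5](C1CC1)=[O:9]>>[BH2:4][NH2:7].Clc1ccccc1[C@@H:5](C1CC1)[OH:9]`. As drawn, from left to right, this step is a transfer of two hydrogens from an amine borane to a carbonyl group.

Take the molecule on the left of the drawing. You see boron B4 joined to nitrogen N7. B4 carries a formal minus charge, N7 carries a formal plus charge, and each of the two atoms holds three hydrogens. Two of those hydrogens are named here after the atoms they start on: H4 sits on B4 and H7 sits on N7. Now look at the second partner, a ketone. Its carbonyl carbon C5 is double-bonded to oxygen O9 and carries two further groups: a three-membered cyclopropyl ring and a benzene ring. That benzene ring has a chlorine on the ring carbon next to the one bonded to C5.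

Now read the right-hand side of the drawing. The former H4 stands on C5 and the former H7 stands on O9, so the ketone has become an alcohol and C5 is a stereocentre. B4 and N7 have lost their formal charges, and each of them holds two hydrogens. Write down what that demands of the bonds. H7-O9 and H4-C5 form, while H7-N7 and B4-H4 break. C5-O9 drops to a single bond.

Now walk along the path. The level is B3LYP-D3(BJ)/def2-SVP in the gas phase and the energies are given in electronic energy, unless something else is named; a barrier is counted from the complex of the two partners. The bond orders are of Wiberg's kind, in the IAO basis. Watch H7 and H4, the two atoms that change partners. 3% into the stretch of the path in which the bonds change, the electronic energy at B3LYP-D3(BJ)/def2-SVP in the gas phase stands at 7.5 kcal/mol above the complex of the two partners; H7-O9 is 1.68 Å long (bond order 0.10), H4-C5 is 2.03 Å long (0.06), H7-N7 is 1.04 Å long (0.80), B4-H4 is 1.22 Å long (0.90).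

Where does the transition state lie? The transition state comes at 38% of the stretch of the path in which the bonds change, and judged by how far the bond changes have come, the transition state is early. How high is that saddle point? You are looking at a barrier in electronic energy above the complex of the two partners at B3LYP-D3(BJ)/def2-SVP in the gas phase that comes to 12.9 kcal/mol. Right beside it stands a barrier in electronic energy above the complex of the two partners at ωB97M-V/def2-TZVP//B3LYP-D3(BJ)/def2-SVP in the gas phase that comes to 16.7 kcal/mol.

Do H7-O9 and H7-N7 change together or one after the other? Along the path H7-O9 and H7-N7 change together. And how do those two stand at the transition state itself? H7-O9 and H7-N7 are about equally far along at the transition state. What about the two bonds at H4 there? At the transition state, B4-H4 and H4-C5 are about equally far along. And how does H7-N7 compare with B4-H4 at that point? At the transition state, H7-N7 is less advanced than B4-H4. Along the path the bonds change in one stage.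

Then turn to H7-N7 and B4-H4, the two bonds that break. 98% into the stretch of the path in which the bonds change, the electronic energy at B3LYP-D3(BJ)/def2-SVP in the gas phase stands at 7.1 kcal/mol below the complex of the two partners; H7-O9 is 0.97 Å long (bond order 0.80), H4-C5 is 1.11 Å long (0.86), H7-N7 is 1.93 Å long (0.08), B4-H4 is 1.93 Å long (0.06). At 98% of that stretch the path is not yet at its end: the energy there lies 5.5 kcal/mol above the minimum at the product end of the path. The calculation gives a reaction energy of -12.6 kcal/mol in electronic energy between the minima at the two ends of the path at B3LYP-D3(BJ)/def2-SVP in the gas phase.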